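The diene `N#C/[CH:1]=[CH:7]\[CH:2]=[CH2:3]` carries a cyano group on its end carbon C1, and its other end, C3, is a bare methylene end. The alkyne `O=[N+]([O-])[C:8]#[C:6]C(F)(F)F` has a nitro group on C8 and a trifluoromethyl group on C6. The change as drawn is `N#C/[CH:1]=[CH:7]\[CH:2]=[CH2:3].O=[N+]([O-])[C:8]#[C:6]C(F)(F)F>>N#C[C@H:1]1[CH:7]=[CH:2][CH2:3][C:6](C(F)(F)F)=[C:8]1[N+](=O)[O-]`. As drawn, from left to right, this step is a Diels-Alder reaction with an alkyne as the dienophile. The new bonds C3-C6 and C1-C8 form, C3-C2 and C7-C1 drop to single bonds, and C2-C7 rises to a double bond. The product ring holds six carbon atoms, with a double bond between C6 and C8.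

From the structures, the forecaster reasoned that the nitro and trifluoromethyl groups would make the alkyne an excellent acceptor partner. It reasoned that the cyano group would lower the donor ability of the diene and leave both partners electron-poor. The forecaster thought that this cyano group would point inward toward the hydrogens on C3 at a cost in the transition state. The forecaster concluded that the barrier would lie somewhat below that of an unactivated pair. The forecaster expected a large negative reaction energy from the triple bond consumed and the conjugation kept through the nitro-bearing double bond.

The level is ωB97M-V/def2-TZVP//B3LYP-D3(BJ)/def2-SVP in the gas phase, the energies are given in electronic energy and a barrier is counted from the separated molecules, unless something else is named. The calculation gives a barrier that comes to 15.4 kcal/mol in electronic energy above the separated molecules at ωB97M-V/def2-TZVP//B3LYP-D3(BJ)/def2-SVP in the gas phase. On the height of the saddle point, the blind forecast of 22.0 kcal/mol for the barrier in electronic energy above the separated molecules at ωB97M-V/def2-TZVP//B3LYP-D3(BJ)/def2-SVP in the gas phase proved 6.6 kcal/mol too high.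

Another start of the count gives a barrier that comes to 17.4 kcal/mol in electronic energy above the complex of the two partners at ωB97M-V/def2-TZVP//B3LYP-D3(BJ)/def2-SVP in the gas phase. Counted from the complex of the two partners the barrier in electronic energy at B3LYP-D3(BJ)/def2-SVP in the gas phase is 4.6 kcal/mol higher than counted from the separated molecules. One caution: in a basis of this size each partner borrows the other's basis functions once the two are close, which lowers the complex and the transition state by a few kcal/mol against the separated molecules (basis-set superposition).

The next question is the level of theory, with the geometries held fixed. The barrier in electronic energy above the separated molecules in the gas phase, always with the saddle point and the minima on both sides as optimised at B3LYP-D3(BJ)/def2-SVP, comes to 9.5 kcal/mol at B3LYP-D3(BJ)/def2-SVP, 18.8 kcal/mol at B3LYP/6-31G(d), 12.6 kcal/mol at B3LYP-D3(BJ)/def2-TZVP, 14.1 kcal/mol at ωB97X-D/def2-SVP and 15.4 kcal/mol at ωB97M-V/def2-TZVP. Each of these values can be set against the level of the geometries. With the functional kept, going from B3LYP-D3(BJ)/def2-SVP to B3LYP-D3(BJ)/def2-TZVP//B3LYP-D3(BJ)/def2-SVP, in electronic energy in the gas phase, raises the barrier, counted from the separated molecules, by 3.1 kcal/mol. With the basis kept and the functional changed, going from B3LYP-D3(BJ)/def2-SVP to ωB97X-D/def2-SVP//B3LYP-D3(BJ)/def2-SVP, in electronic energy in the gas phase, raises the barrier, counted from the separated molecules, by 4.6 kcal/mol. Finally, going from B3LYP-D3(BJ)/def2-SVP to B3LYP/6-31G(d)//B3LYP-D3(BJ)/def2-SVP, in electronic energy in the gas phase, raises the barrier, counted from the separated molecules, by 9.3 kcal/mol.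

What remains is where the step leads. The path ends with a -73.7 kcal/mol reaction energy in electronic energy between the minima at the two ends of the path at ωB97M-V/def2-TZVP//B3LYP-D3(BJ)/def2-SVP in the gas phase. The same path has a -70.2 kcal/mol reaction energy in electronic energy between the minima at the two ends of the path at B3LYP-D3(BJ)/def2-SVP in the gas phase. The calculation also finds a -77.0 kcal/mol reaction energy in electronic energy between the separate, relaxed molecules of the two sides at ωB97M-V/def2-TZVP//B3LYP-D3(BJ)/def2-SVP in the gas phase. The blind forecast of -58.0 kcal/mol for the reaction energy in electronic energy between the separate, relaxed molecules of the two sides at ωB97M-V/def2-TZVP//B3LYP-D3(BJ)/def2-SVP in the gas phase proved 19.0 kcal/mol too high.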